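At the reactant end of the path stands `[H]/N=C1\[C-:1](C)[C@@H:6](O)[N+:3]1=[O:8]`, a four-membered ring. Its members are the carbon that bears the exocyclic imine, the carbanionic C1 with its methyl group, the hydroxyl-bearing C6, and the positively charged N3, which is drawn with a double bond to O8. The product, `[H]/N=C(\[C:1](C)=[CH:6]/O)[N:3]=[O:8]`, is an open chain in which the imine carbon carries a nitroso group on one side and a hydroxy-substituted alkene on the other. Reading the two drawings against each other gives the bookkeeping. C6-N3 breaks, and with it the ring opens. C1-C6 rises to a double bond, and the formal charges on C1 and N3 are gone in the product. The bond between N3 and O8 is drawn double on both sides, and the drawings say nothing further about it.

Three questions are left open by the structures. How long is the ring bond at the top of the energy profile, and what remains of it there? Where along the bond changes does the transition state lie? And how high is the barrier to the opening?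

Two conventions are needed for what follows. For the energies, unless something else is named, an energy here is an electronic energy at B3LYP-D3(BJ)/def2-SVP in the gas phase, and a barrier is counted from the minimum at the reactant end of the path. For the electronic description, the charges are IAO charges and the bond orders are of Wiberg's kind, in the IAO basis.

The thing to look at in the molecule is the separation of C6 and N3, the only pair of atoms that parts company in this step. On the way from the ring toward the chain, at 38% of the stretch of the path in which the bonds change the electronic energy at B3LYP-D3(BJ)/def2-SVP in the gas phase is 9.6 kcal/mol above the minimum at the reactant end of the path, with C6-N3 at 1.95 Å (bond order 0.43). As to the position of the saddle point, the transition state comes at 38% of the stretch of the path in which the bonds change, and judged by how far the bond changes have come, the transition state is central. The ring bond itself offers a marker of its own, in that C6-N3 is half changed at 39% of the stretch of the path in which the bonds change. Whether the bond changes fall into separate phases is also settled by the calculation: along the path the bonds change in one stage.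

Beyond the saddle point the question is what is left of the contact between C6 and N3 once the two atoms have moved further apart, and where the energy stands relative to the closed ring. The computed path shows that at 75% of the stretch of the path in which the bonds change the electronic energy at B3LYP-D3(BJ)/def2-SVP in the gas phase is 0.1 kcal/mol above the minimum at the reactant end of the path, with C6-N3 at 2.34 Å (bond order 0.12).

There remains the height of the barrier. The path itself yields a barrier in electronic energy above the minimum at the reactant end of the path at B3LYP-D3(BJ)/def2-SVP in the gas phase that comes to 9.6 kcal/mol. A single-point treatment on the same geometries returns a barrier in electronic energy above the minimum at the reactant end of the path at ωB97M-V/def2-TZVP//B3LYP-D3(BJ)/def2-SVP in the gas phase that comes to 10.7 kcal/mol.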